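The trifluoroacetyl member: `O=C(C(F)(F)F)[C@:1]1(C(F)(F)F)[CH2:2][C:5](=O)[O:4]1>>O=[C:5]=[CH2:2].O=C(C(F)(F)F)[C:1](C(F)(F)F)=[O:4]`

The tert-butyl member: `CC(C)(C)[C@@:1]1(C(F)(F)F)[CH2:2][C:5](=O)[O:4]1>>CC(C)(C)[C:1](C(F)(F)F)=[O:4].O=[C:5]=[CH2:2]`

The two reactions drawn here belong to one class: read from left to right, each is a [2+2] cycloreversion of a beta-lactone to a ketene and a carbonyl compound.

One group differs between the two, and it is the group on C1: trifluoroacetyl in the trifluoroacetyl member, tert-butyl in the tert-butyl member. Everything else in the reactants is shared. Each reactant is a beta-lactone: a four-membered ring with one oxygen in it. Going round the ring: C1, then the methylene C2, then the carbonyl carbon C5, then the ring oxygen O4, and back to C1. Apart from its two ring bonds, C1 carries a trifluoromethyl group, present in both members, and the varied group.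

The bond changes are the same in both members. Two bonds break, C2-C1 and O4-C5, and they share no atom. C2-C5 rises to a double bond, and C1-O4 rises to a double bond.

The varied group sits directly on a reacting atom: it is bonded to C1, which gives up its bond to C2 and ends as a carbonyl carbon. In the trifluoroacetyl member, the atom attached to C1 is the carbonyl carbon of that group, and its own carbonyl and trifluoromethyl group stay untouched in the drawing. In the tert-butyl member, the attached atom is a carbon bearing three methyl groups.

Both members give the same ketene, built from C2, C5 and the oxygen on C5. The other product holds C1 and O4. For the trifluoroacetyl member it is a diketone with two adjacent carbonyl groups, each bearing a trifluoromethyl group. For the tert-butyl member it is a ketone with tert-butyl and trifluoromethyl groups on its carbonyl carbon C1.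

Every barrier below is an electronic energy in the gas phase; both levels use one set of geometries, optimised at B3LYP-D3(BJ)/def2-SVP; for either member a barrier is the height above the reactant at its lowest located minimum; which barrier is the lower is said only for gaps over 1.0 kcal/mol. At M06-2X/def2-TZVP, the trifluoroacetyl member has a barrier of 52.8 kcal/mol and the tert-butyl member one of 58.5 kcal/mol; the trifluoroacetyl member's is the lower by 5.7 kcal/mol. The trifluoroacetyl member's barrier stands at 53.2 kcal/mol and the tert-butyl member's at 58.5 kcal/mol at ωB97M-V/def2-TZVP; the gap is 5.3 kcal/mol, and the lower barrier is the trifluoroacetyl member's. Between M06-2X/def2-TZVP and ωB97M-V/def2-TZVP the two barriers move by +0.4 kcal/mol (the trifluoroacetyl member) and 0.0 kcal/mol (the tert-butyl member): the gap (the tert-butyl member's barrier less the trifluoroacetyl member's) goes from +5.7 kcal/mol to +5.3 kcal/mol and so moves by 0.4 kcal/mol. Over 88 counted pairs, made of 98 reactions of this class, the median size of a barrier's move is 0.7 kcal/mol, that of a gap's move 0.4 kcal/mol; 0.9 kcal/mol or less is the move of eight gaps in ten; the order that is called at M06-2X/def2-TZVP, in 67 pairs, stands at ωB97M-V/def2-TZVP in 57, is turned round in none and is too close to call in 10; this pair is among those counted. Turning to a further pair of the class, the gap at M06-2X/def2-TZVP carries over to ωB97M-V/def2-TZVP as it is, within 0.9 kcal/mol in eight cases of ten; a single barrier moves further, though by less than twice as much: 0.7 kcal/mol in the median against 0.4 kcal/mol; these numbers leave aside how near either level comes to the truth. With 0.4 kcal/mol, the move of this pair's gap lies within the allowance of 0.9 kcal/mol; the trifluoroacetyl member has the lower barrier at M06-2X/def2-TZVP and at ωB97M-V/def2-TZVP alike: the order holds.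

How often such an estimate holds was counted on some computed cases of the class; for further cases it may hold less often.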